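The question is which bonds change in `C/[N:8]=[C:3](\C)[O:2][c:6]1ccc(F)cc1>>C[N:8]([C:3](C)=[O:2])[c:6]1ccc(F)cc1`, and what barrier the calculation assigns to that change. As drawn, from left to right, this step is a Chapman rearrangement. The bond to be made is C6-N8, and the bond to be broken is C6-O2. The reactant is an imidate: C3 carries a methyl group, a double bond to N8 and a single bond to O2. N8 bears a methyl group of its own, and O2 links C3 to C6, a carbon of a benzene ring. That ring has a fluorine on the carbon para to C6, and C6 itself carries no hydrogen. In the step C6 passes from O2 to N8. N8 and O2 are both attached to C3, so the old and the new partner of C6 share that one neighbour. O2-C3 rises to a double bond, and C3-N8 drops to a single bond. The product is an amide: C3 is the carbonyl carbon, O2 is its carbonyl oxygen, and N8 carries three carbons, namely C3, C6 and the methyl group. No structure was relaxed in a solvent model: each such model acts on the gas-phase geometries as they are; the barriers told here are electronic energies, all at B3LYP-D3(BJ)/def2-SVP; every barrier is taken from the reactant at its lowest located minimum. In the gas phase this step's barrier is 41.9 kcal/mol; in a conductor-like polarizable continuum model of acetonitrile it is 39.4 kcal/mol: the change of medium shifts the barrier by -2.5 kcal/mol. Looking at all 151 counted steps of this class, a median shift of -2.1 kcal/mol is found, and a span of -3.5 kcal/mol to -1.1 kcal/mol for eight of ten; this step belongs to those counted and lies within that span. For a further step that belongs to this class, its barrier in the gas phase less 2.1 kcal/mol stands for the one in the conductor-like model of acetonitrile; the margin on that is 1.4 kcal/mol (so far does the span reach from its median); the margin speaks of the shift alone and leaves open whether the continuum model is right; more than half of the median shift is margin here (1.4 kcal/mol of 2.1 kcal/mol): the direction carries to a further step, the size much less so. Worked through for this step, 41.9 kcal/mol less 2.1 kcal/mol equals 39.8 kcal/mol, while the conductor-like model of acetonitrile gives 39.4 kcal/mol, so that 0.4 kcal/mol lies between the two, inside the margin; with nothing taken off the gap would be 2.5 kcal/mol.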